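What happens when these two molecules meet, `[CH2:5]=[N+:2]=[N-:3].C[C:1]#[C:7]c1ccccc1Cl>>C[C:1]1=[C:7](c2ccccc2Cl)[N:3]=[N:2][CH2:5]1`, and how high is the barrier?

On seeing the structures, the forecaster reasoned that C5 would be the more reactive end of the three-atom chain. As drawn, from left to right, this step is a 1,3-dipolar cycloaddition of a diazo compound to an alkyne. Partner A is `[CH2:5]=[N+:2]=[N-:3]`, which bears N2, N3 and C5, and partner B is `C[C:1]#[C:7]c1ccccc1Cl`, which bears C1 and C7.

Let us read the drawing slowly before going on. C1 carries the methyl group. C7 carries the phenyl ring, and that ring has a chlorine on the carbon next to the point of attachment. Two bonds form, C5-C1 and N3-C7. These close a five-membered ring made of C1, C7, N3, N2 and C5. C1-C7 is drawn triple on the left and double on the right. C5-N2 is drawn double on the left and single on the right.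

Now follow the forecaster's line of thought. The forecaster expected C5 to attack C1, the carbon with the methyl group. That attack should push electron density toward C7, where the aryl ring could delocalise it. The forecaster reasoned that C5-C1 should therefore run ahead of N3-C7. It thought that the chlorine near C7 would discourage a close approach of N3. From this it inferred a distinct distance for each of the two forming bonds at the saddle point.

The barrier came next in the forecaster's reasoning. The forecaster argued that an internal alkyne with two substituents would cost more than a terminal one. It reasoned that conjugation with the aryl ring would stabilise the starting triple bond. It argued that two molecules becoming one should pay an entropy penalty on top of the electronic barrier. The forecaster concluded with a single figure for the free energy of activation.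

One question would remain, the position of the saddle point along the path. The forecaster expected both forming bonds to stay long against their final lengths and the triple bond to be only slightly disturbed, so it judged that the transition state would lie early.

Now let us turn to the calculation and begin with the geometry. The optimised saddle point has a single imaginary frequency of 451i cm-1. Its carbon-carbon contact comes in as a C5-C1 distance of 2.17 Å at the transition state. The forecast of 2.20 Å for C5-C1 was 0.03 Å too long, which counts as a hit. That contact ends as a C5-C1 distance of 1.49 Å at the product end of the path. The nitrogen-carbon contact of the saddle point comes in as an N3-C7 distance of 2.47 Å at the transition state. The forecast of 2.45 Å for N3-C7 was 0.02 Å too short, which counts as a hit. That one ends as an N3-C7 distance of 1.44 Å at the product end of the path. In the motion across the saddle point, C5-C1 makes up 75% of the stretching of the two forming bonds in the imaginary mode, and N3-C7 makes up 25% of the stretching of the two forming bonds in the imaginary mode.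

A word on the measures belongs here: the charges are IAO charges and the bond orders are of Wiberg's kind, in the IAO basis, at B3LYP-D3(BJ)/def2-SVP. How far have the bonds come by the saddle point? The two forming bonds appear as C5-C1 with a bond order of 0.34 at the transition state and N3-C7 with a bond order of 0.20. Inside the two partners the same structure has C5-N2 with a bond order of 1.30, C1-C7 with a bond order of 2.43 and N2-N3 with a bond order of 2.33. C5-C1 stands at 33% of its change in bond order, and N3-C7 stands at 18% of its change in bond order. On average the two forming bonds stand at 26% of their change in bond order. As to where the saddle point sits on the path, the blind forecast that the transition state would be early holds: the transition state is early. Along the path the bonds change in one stage, with a synchronicity of 0.71 at the transition state. Along the path N3-C7 lags behind C5-C1.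

Charge moves between the molecules as well: partner A has given up 0.13 e of charge at the transition state, and partner B has taken up 0.13 e of charge at the transition state. The frontier orbitals are worth a look at this point. Partner A has the HOMO of partner A at -6.1 eV at B3LYP-D3(BJ)/def2-SVP and the LUMO of partner A at -1.4 eV at B3LYP-D3(BJ)/def2-SVP. Partner B has the HOMO of partner B at -6.3 eV at B3LYP-D3(BJ)/def2-SVP and the LUMO of partner B at -1.1 eV at B3LYP-D3(BJ)/def2-SVP. The gap from the HOMO of partner A to the LUMO of partner B at B3LYP-D3(BJ)/def2-SVP, 5.0 eV, and the gap from the HOMO of partner B to the LUMO of partner A at B3LYP-D3(BJ)/def2-SVP, 4.9 eV, are about the same.

That leaves the energies, which answer your second question. Energies are given in free energy (low modes after Grimme, 1 atm) at ωB97M-V/def2-TZVP//B3LYP-D3(BJ)/def2-SVP in the gas phase and a barrier is counted from the separated molecules, unless something else is named. Across the arrow the calculation has a reaction energy of -36.6 kcal/mol at ωB97M-V/def2-TZVP//B3LYP-D3(BJ)/def2-SVP in the gas phase, in free energy (low modes after Grimme, 1 atm), between the separate, relaxed molecules of the two sides. Bending partner A into its shape at the saddle point takes an electronic distortion energy of partner A of 15.7 kcal/mol at B3LYP-D3(BJ)/def2-SVP in the gas phase. Bending partner B takes an electronic distortion energy of partner B of 10.9 kcal/mol at B3LYP-D3(BJ)/def2-SVP in the gas phase. Against these stands an electronic interaction energy of -12.4 kcal/mol between the two distorted partners at the transition state at B3LYP-D3(BJ)/def2-SVP in the gas phase. The climb comes out as a barrier of 14.3 kcal/mol at B3LYP-D3(BJ)/def2-SVP in the gas phase, in electronic energy, above the separated molecules. Next comes a barrier of 31.5 kcal/mol at ωB97M-V/def2-TZVP//B3LYP-D3(BJ)/def2-SVP in the gas phase, in free energy (low modes after Grimme, 1 atm), above the separated molecules. The blind forecast of 28.0 kcal/mol for the barrier in free energy (low modes after Grimme, 1 atm) above the separated molecules at ωB97M-V/def2-TZVP//B3LYP-D3(BJ)/def2-SVP in the gas phase was 3.5 kcal/mol too low.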